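For the step `Cc1ccc([N:8]=[N+:6]=[N-:1])cc1.C/[CH:4]=[CH:9]\OC(F)(F)F>>Cc1ccc([N:8]2[N:6]=[N:1][C@@H:4](C)[C@H:9]2OC(F)(F)F)cc1`, what barrier and what reaction energy does each level give on the same optimised structures, and what is the shift of each barrier against the level of the optimisation?

Two new bonds form, N8-C9 and N1-C4. No bond is drawn as broken outright; N8-N6 drops to a single bond and C9-C4 drops to a single bond. N8 is the azide nitrogen that carries the para-methylphenyl ring, and N1 is the terminal nitrogen at the other end of the chain through N6. C9 carries the trifluoromethoxy group, C4 carries the methyl group, and these two carbons are the ends of the double bond. N8 therefore ends up on the carbon with the oxygen substituent, and N1 on the carbon with the methyl group. The product holds a five-membered ring of N8, N6, N1, C4 and C9, with the para-methylphenyl ring still on N8.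

As drawn, from left to right, this step is a 1,3-dipolar cycloaddition of an azide to an alkene.

The saddle point was optimised at B3LYP-D3(BJ)/def2-SVP, as were the minima on both sides, and at that saddle point the reacting atoms form a ring of five atoms. Every other level in this answer is a single point on those structures.

Two questions stand open. How high is the saddle point above the separated molecules at the level of the optimisation, and what energy does the step yield? And what becomes of each number when first the functional, then the basis set, then the functional again is replaced?

What follows is electronic energy at B3LYP-D3(BJ)/def2-SVP in the gas phase, with each barrier counted from the separated molecules, wherever nothing else is named. The reference value for this answer is a barrier that comes to 14.5 kcal/mol in electronic energy above the separated molecules at B3LYP-D3(BJ)/def2-SVP in the gas phase. Its companion for the step as a whole is a reaction energy of -30.1 kcal/mol in electronic energy between the separate, relaxed molecules of the two sides at B3LYP-D3(BJ)/def2-SVP in the gas phase.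

The first single point keeps the basis set of the optimisation and replaces the functional: PBE0-D3(BJ)/def2-SVP. What is the barrier on those structures now? The calculation finds a barrier that comes to 14.8 kcal/mol in electronic energy above the separated molecules at PBE0-D3(BJ)/def2-SVP//B3LYP-D3(BJ)/def2-SVP in the gas phase. Beside it stands a reaction energy of -37.1 kcal/mol in electronic energy between the separate, relaxed molecules of the two sides at PBE0-D3(BJ)/def2-SVP//B3LYP-D3(BJ)/def2-SVP in the gas phase. Going from B3LYP-D3(BJ)/def2-SVP to PBE0-D3(BJ)/def2-SVP//B3LYP-D3(BJ)/def2-SVP, in electronic energy in the gas phase, moves the barrier, counted from the separated molecules, by 0.3 kcal/mol: the two values count as about the same.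

The second single point keeps that functional and replaces the basis set: PBE0-D3(BJ)/def2-TZVP. Here the answer is a barrier that comes to 18.5 kcal/mol in electronic energy above the separated molecules at PBE0-D3(BJ)/def2-TZVP//B3LYP-D3(BJ)/def2-SVP in the gas phase. The step as a whole comes out with a reaction energy of -31.2 kcal/mol in electronic energy between the separate, relaxed molecules of the two sides at PBE0-D3(BJ)/def2-TZVP//B3LYP-D3(BJ)/def2-SVP in the gas phase. Going from B3LYP-D3(BJ)/def2-SVP to PBE0-D3(BJ)/def2-TZVP//B3LYP-D3(BJ)/def2-SVP, in electronic energy in the gas phase, raises the barrier, counted from the separated molecules, by 4.0 kcal/mol.

The third single point returns to the basis set of the optimisation and brings in another functional: ωB97X-D/def2-SVP. What do barrier and reaction energy come to now? This single point has a barrier that comes to 18.9 kcal/mol in electronic energy above the separated molecules at ωB97X-D/def2-SVP//B3LYP-D3(BJ)/def2-SVP in the gas phase. For the whole step there is a reaction energy of -36.8 kcal/mol in electronic energy between the separate, relaxed molecules of the two sides at ωB97X-D/def2-SVP//B3LYP-D3(BJ)/def2-SVP in the gas phase. Going from B3LYP-D3(BJ)/def2-SVP to ωB97X-D/def2-SVP//B3LYP-D3(BJ)/def2-SVP, in electronic energy in the gas phase, raises the barrier, counted from the separated molecules, by 4.4 kcal/mol.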